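`CC[N+:4](=[CH2:1])[O-:9].N#C[C:7](C#N)=[CH2:6]>>CC[N:4]1[CH2:1][C:7](C#N)(C#N)[CH2:6][O:9]1`

`c1ccc([N+:4](=[CH2:1])[O-:9])cc1.N#C[C:7](C#N)=[CH2:6]>>N#C[C:7]1(C#N)[CH2:1][N:4](c2ccccc2)[O:9][CH2:6]1`

One class holds both reactions shown: taken from left to right as drawn, either one is a 1,3-dipolar cycloaddition of a nitrone to an alkene.

Both reactions share one left-hand partner, the alkene `N#C[C:7](C#N)=[CH2:6]`, with a methylene end at C6 and two cyano groups on C7. The other left-hand partner is a nitrone in each case: `CC[N+:4](=[CH2:1])[O-:9]` in the ethyl member and `c1ccc([N+:4](=[CH2:1])[O-:9])cc1` in the phenyl member. In each nitrone, C1 is double-bonded to N4, which carries a positive formal charge, and O9 on N4 carries a negative one. The right-hand side of each reaction holds a single molecule, `CC[N:4]1[CH2:1][C:7](C#N)(C#N)[CH2:6][O:9]1` for the ethyl member and `N#C[C:7]1(C#N)[CH2:1][N:4](c2ccccc2)[O:9][CH2:6]1` for the phenyl member. Its ring has five atoms, in the sequence N4, C1, C7, C6, O9. Two bonds stand on the right-hand side that are absent from the left: C1-C7 and O9-C6. No bond between the labelled atoms is gone as drawn. C1-N4 drops to a single bond, and C7-C6 drops to a single bond. The right-hand side carries no formal charges. The one group that is changed is the substituent on N4, ethyl in one member and phenyl in the other. On the left-hand side it stands on the positively charged nitrogen of the nitrone. On the right-hand side it stands on the neutral ring nitrogen, between C1 and O9. On both sides, then, the group sits directly on an atom whose bonds change.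

The four numbers rest on the structures optimised in the gas phase; either member's reaction energy is a difference between the separate, relaxed molecules of the two sides: right-hand side less left-hand side; the reaction energies compared are electronic ones, from the single level B3LYP-D3(BJ)/def2-SVP; a difference of 1.0 kcal/mol or less is too close to call; above that, the lower reaction energy is the more negative or less positive one.

The reaction energies in the gas phase are -26.1 kcal/mol (the ethyl member) and -29.9 kcal/mol (the phenyl member); the difference comes to 3.8 kcal/mol, and the lower value belongs to the phenyl member.

In a conductor-like polarizable continuum model of acetonitrile the reaction energy of the ethyl member is -21.3 kcal/mol and that of the phenyl member -26.6 kcal/mol; the phenyl member's reaction energy is the lower of the two, by 5.3 kcal/mol.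

The phenyl member's reaction energy less the ethyl member's equals the energy of an exchange on paper, in which the phenyl member's reaction runs forwards and the ethyl member's backwards.

As the medium changes, the ethyl member's reaction energy shifts by +4.8 kcal/mol, the phenyl member's by +3.3 kcal/mol; the difference between the two changes by 1.5 kcal/mol, from -3.8 kcal/mol to -5.3 kcal/mol.

For 286 pairs from 353 reactions of the class, a pair's difference changes by a median of 0.7 kcal/mol, against 3.9 kcal/mol for a reaction energy alone, both as sizes; in eight pairs out of ten the change is 1.4 kcal/mol or less; for the 195 pairs that can be ranked in the gas phase, the ranking in the conductor-like model of acetonitrile is the same in 161, reversed in none and too close to call in 34; that count includes this pair.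

For a pair of the class that was not counted, no correction is applied: the difference in the gas phase is taken over in the conductor-like model of acetonitrile, and eight times out of ten that misses by 1.4 kcal/mol or less; of the 195 ranked pairs the ranking survives in 161; one reaction energy alone shifts by 3.9 kcal/mol in the median, at least double the 0.7 kcal/mol of a difference; whether the continuum model is right in itself, these counts do not say.

The rule, applied to this pair, misses by 1.5 kcal/mol, outside the 1.4 kcal/mol allowed; and the phenyl member keeps the lower reaction energy from the gas phase to the conductor-like model of acetonitrile.

How often such an estimate holds was counted on some computed cases of the class; for further cases it may hold less often.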